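Student: What does `C[C:4](N)=[CH2:5].C/[N:3]=[CH:1]/N>>C[N:3]1[C:4](C)(N)[CH2:5][CH:1]1N` look like on its way over the barrier, and how high is that barrier?

Tutor: The forecaster's first thought on seeing these structures was of a formal cycloaddition that should close a four-membered ring. Let us read the drawing before we follow that thought further. Partner A is `[CH2:5]=[C:4](C)N`, which bears C4 and C5, and partner B is `C/[N:3]=[CH:1]/N`, which bears C1 and N3. C1 carries an amino group and N3 carries a methyl group. C4 carries a methyl group and an amino group, and C5 is a methylene end. C1-C5 forms and N3-C4 forms, and the new ring holds C1, N3, C4 and C5. C4-C5 drops to a single bond, and C1-N3 drops to a single bond.

Now back to the forecaster. The forecaster reasoned that a concerted closure of four centres would be orbitally poor. It expected a strongly polarized saddle point instead, with partner A as nucleophile and partner B as electrophile. The forecaster reasoned that the amino group on C4 would make C5 the nucleophilic end. It expected C1 to be the electrophilic end of partner B, though the amino group there should temper that. The forecaster pictured C5 attacking C1, with positive charge gathering on C4 and negative charge on N3. It expected C1-C5 to be well developed at the saddle point, and it expected N3-C4 to stay long. The forecaster reasoned that the tempered electrophile and the four-membered ring would both add to the climb. It expected that climb to stay below that of a nonpolar pericyclic case. The forecaster judged the transition state central because one bond should be well developed and the other incipient.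

Let us take these questions one at a time, beginning with the geometry of the saddle point. The optimised structure has C1-C5 at 1.94 Å at the transition state. The forecast of 2.05 Å for C1-C5 was 0.11 Å too long, which counts as a hit. The path ends with C1-C5 at 1.56 Å at the product end of the path. Now turn to the carbon-nitrogen link of the new ring. Here the optimised structure shows N3-C4 at 2.29 Å at the transition state. The forecast of 2.65 Å for N3-C4 was 0.36 Å too long. The closed ring carries N3-C4 at 1.49 Å at the product end of the path.

Lengths are one measure of progress, and bond orders are another. Bond orders are Wiberg bond orders in the IAO basis and charges are IAO charges, at B3LYP-D3(BJ)/def2-SVP. The saddle point has a bond order of 0.52 for C1-C5 at the transition state and a bond order of 0.16 for N3-C4. Set against the closed ring, C1-C5 has covered 54% of the way to its product bond order, and N3-C4 has covered 17% of the way to its product bond order. On average the two forming bonds stand at 36% of their change in bond order. The two double links of the drawing appear there as a bond order of 1.14 for C4-C5 and a bond order of 1.20 for C1-N3. On the overall look of this structure, the blind forecast that the transition state would be central does not hold: the saddle point is early. The path has a single stage.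

Next, follow the electrons between the two molecules. Partner A has given up 0.31 e of charge at the transition state, and partner B has taken up 0.31 e of charge at the transition state. Atom by atom, the calculation places -0.36 e on N3 at the reactant end of the path beside -0.58 e on N3 at the transition state. The carbon across the gap has its own pair, 0.14 e on C4 at the reactant end of the path and 0.31 e on C4 at the transition state. The frontier orbitals give one more view of the two molecules. The gap from the HOMO of partner B to the LUMO of partner A at B3LYP-D3(BJ)/def2-SVP, 7.2 eV, is larger than the gap from the HOMO of partner A to the LUMO of partner B at B3LYP-D3(BJ)/def2-SVP, 6.5 eV.

That leaves the energies, which you asked about at the start. Energies are given in electronic energy at ωB97M-V/def2-TZVP//B3LYP-D3(BJ)/def2-SVP in the gas phase, unless something else is named, and a barrier is counted from the complex of the two partners. Between the two ends of the path the calculation gives a reaction energy of 1.6 kcal/mol in electronic energy between the minima at the two ends of the path at ωB97M-V/def2-TZVP//B3LYP-D3(BJ)/def2-SVP in the gas phase. The climb itself can be split into its parts. The 14.7 kcal/mol of electronic energy to distort partner A, the 24.4 kcal/mol of electronic energy to distort partner B and the electronic interaction energy of 9.8 kcal/mol between them add up to the barrier of 48.9 kcal/mol in electronic energy above the separated molecules at B3LYP-D3(BJ)/def2-SVP in the gas phase. For the height you asked about, the calculation gives a barrier in electronic energy above the complex of the two partners at ωB97M-V/def2-TZVP//B3LYP-D3(BJ)/def2-SVP in the gas phase that comes to 61.8 kcal/mol. The blind forecast of 30.0 kcal/mol for the barrier in electronic energy above the complex of the two partners at ωB97M-V/def2-TZVP//B3LYP-D3(BJ)/def2-SVP in the gas phase was 31.8 kcal/mol too low.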